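Which bonds have to be made in `C/[N+:2]([CH2-:6])=[CH:9]/[C:5](C)=O.C[CH:1]=[CH2:8]>>C[N:2]1[CH2:6][C@@H:1](C)[CH2:8][C@@H:9]1[C:5](C)=O`? I read two: C9-C8 forms and C6-C1 forms. C8-C1 drops to a single bond, and so does N2-C9. C6 is the methylene end of the ylide, joined to N2. C9 carries the carbonyl group, and C1 carries the methyl group. The product `C[C:5](=O)[C@H:9]1[CH2:8][C@H:1](C)[CH2:6][N:2]1C` has a five-membered ring with one nitrogen in it. The step drawn here, read from left to right, is a 1,3-dipolar cycloaddition of an azomethine ylide to an alkene. The saddle point has the endo shape, with the carbonyl group on C9 s-cis.

Now my questions. How high is the barrier? Which kind of energy do I quote for it? From which starting point do I count? I fix a convention first, then take the alternatives one at a time.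

My convention: unless something else is named, an energy here is an electronic energy at ωB97M-V/def2-TZVP on geometries from B3LYP-D3(BJ)/def2-SVP in the gas phase and a barrier is counted from the separated molecules. The calculation assigns this saddle point a barrier of 7.4 kcal/mol at ωB97M-V/def2-TZVP//B3LYP-D3(BJ)/def2-SVP in the gas phase, in electronic energy, above the separated molecules. I commit to that as my reference and step through the kinds of energy.

Zero-point energy comes next, and I write down a barrier of 9.0 kcal/mol at ωB97M-V/def2-TZVP//B3LYP-D3(BJ)/def2-SVP in the gas phase, in electronic energy with zero-point energy, above the separated molecules. Then enthalpy, with a barrier of 8.3 kcal/mol at ωB97M-V/def2-TZVP//B3LYP-D3(BJ)/def2-SVP in the gas phase, in enthalpy, above the separated molecules.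

The next quantity is the one that enters the rate constant: what it costs to bring the molecules to the transition state at a given temperature and pressure.

In the harmonic treatment I note a barrier of 21.4 kcal/mol at ωB97M-V/def2-TZVP//B3LYP-D3(BJ)/def2-SVP in the gas phase, in free energy (harmonic, 1 atm), above the separated molecules. The low modes are my next item, and for them I note a barrier of 21.9 kcal/mol at ωB97M-V/def2-TZVP//B3LYP-D3(BJ)/def2-SVP in the gas phase, in free energy (low modes after Grimme, 1 atm), above the separated molecules. Then the standard state. The harmonic entry becomes a barrier of 19.5 kcal/mol at ωB97M-V/def2-TZVP//B3LYP-D3(BJ)/def2-SVP in the gas phase, in free energy (harmonic, 1 M), above the separated molecules. The entry with the low modes becomes a barrier of 20.0 kcal/mol at ωB97M-V/def2-TZVP//B3LYP-D3(BJ)/def2-SVP in the gas phase, in free energy (low modes after Grimme, 1 M), above the separated molecules.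

I leave the kinds of energy and turn to the zero. The two partners also form a complex, a minimum at the reactant end of the path. Counted from there, the saddle point has a barrier of 11.5 kcal/mol at ωB97M-V/def2-TZVP//B3LYP-D3(BJ)/def2-SVP in the gas phase, in electronic energy, above the complex of the two partners. For the free energy from that same complex I write a barrier of 14.3 kcal/mol at ωB97M-V/def2-TZVP//B3LYP-D3(BJ)/def2-SVP in the gas phase, in free energy (low modes after Grimme, 1 atm), above the complex of the two partners.

I keep both zeros in view. How far apart do they lie? Counted from the complex of the two partners the barrier in electronic energy at B3LYP-D3(BJ)/def2-SVP in the gas phase is 5.5 kcal/mol higher than counted from the separated molecules. One caution: in a basis of this size each partner borrows the other's basis functions once the two are close, which lowers the complex and the transition state by a few kcal/mol against the separated molecules (basis-set superposition).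

Where does the step lead? The step has a -43.3 kcal/mol reaction energy at B3LYP-D3(BJ)/def2-SVP in the gas phase, in electronic energy, between the minima at the two ends of the path. It also has a -50.7 kcal/mol reaction energy at ωB97M-V/def2-TZVP//B3LYP-D3(BJ)/def2-SVP in the gas phase, in electronic energy, between the minima at the two ends of the path.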